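One bond has to be made and one has to be broken in `COC[C:4]1=[CH:2][CH:6]=[CH:7][C@H:9]1[SiH:5](C)C>>COC[C@:4]1([SiH:5](C)C)[CH:2]=[CH:6][CH:7]=[CH:9]1`: Si5-C4 forms and Si5-C9 breaks.

What does the silicon leave, and what does it reach? In the reactant, C9 is the one ring carbon with four single bonds: it carries a hydrogen, the dimethylsilyl group through Si5, and its two ring neighbours C4 and C7. C4 stands in a ring double bond and carries the methoxymethyl group. C9 and C4 are bonded to each other, so the dimethylsilyl group passes to the adjacent ring atom.

Does the ring change size? It has five carbons on both sides of the arrow: C4, C2, C6, C7 and C9. Nothing opens, and no ring atom leaves.

Which groups take no part? The two methyl groups on silicon and the hydrogen on Si5 stay in place. The methoxymethyl group stays on C4, and the hydrogen stays on C9.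

What becomes of the double bonds? The reactant draws them between C4 and C2 and between C6 and C7, with a single bond joining C2 and C6. With Si5 on it, C4 has four single bonds, so C4-C2 drops to a single bond. C9, with Si5 gone, has a hydrogen and two ring neighbours, so C9-C7 rises to a double bond. C2-C6 rises to a double bond, and C6-C7 drops to a single bond.

What stands at the end? C4 is now the ring carbon with four single bonds, bearing both the methoxymethyl group and the dimethylsilyl group. Every other ring carbon carries one hydrogen and stands in a double bond. Both sides of the arrow are substituted cyclopentadienes, and one step turns the first into the second.

How high is the pass that joins these two ring forms?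

Energies are electronic, at B3LYP-D3(BJ)/def2-SVP; the barrier is counted from the minimum at the reactant end of the path; each number in a solvent rests on single points at the gas-phase geometries and is set against the gas phase; 0.5 kcal/mol or less counts as about the same.

The calculation finds a barrier of 14.9 kcal/mol in the gas phase for the passage of Si5 from C9 to C4.

In the conductor-like model acetonitrile lowers the barrier by 0.3 kcal/mol and toluene lowers it by 0.2 kcal/mol: both count as about the same as in the gas phase.

In SMD acetonitrile lowers the barrier by 0.6 kcal/mol and toluene lowers it by 0.3 kcal/mol: the second counts as about the same as in the gas phase.

The conductor-like model and SMD lie within 0.5 kcal/mol of each other in the barrier, for each solvent.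

The charges are IAO charges.

The labelled atoms are, as drawn, the five ring carbons C2, C4, C6, C7 and C9 and the silicon Si5: Si5-C4 forms, Si5-C9 breaks, C9-C7 rises to a double bond, C2-C6 rises to a double bond, C4-C2 drops to a single bond and C6-C7 drops to a single bond.

At the transition state the labelled atoms bear about as much charge, signs aside, as at the reactant end of the path.

Take 100 steps computed alike whose labelled atoms bear about as much charge, signs aside, at the transition state: acetonitrile in the conductor-like model lowers the barrier in 48 of them, leaves it about the same in 35 and raises it in 17; this step is among the 35 with about the same barrier; in SMD acetonitrile lowers this step's barrier.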